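Student: In the azide as drawn, is it the central nitrogen, the one with the formal positive charge, whose charge changes most on the way to the transition state?

Tutor: Here is the reaction as drawn: `N#CC[N:4]=[N+:1]=[N-:5].C[C:6](C)=[CH2:8]>>C[C:6]1(C)[N:5]=[N:1][N:4](CC#N)[CH2:8]1`. An azide that bears a cyanomethyl group meets an alkene with two methyl groups on one carbon and a methylene end. Two new bonds, N4-C8 and N5-C6, form, and a ring of five atoms closes. Partner A is `N#CC[N:4]=[N+:1]=[N-:5]`, which bears N1, N4 and N5, and partner B is `[CH2:8]=[C:6](C)C`, which bears C6 and C8. In the calculation, the reactant end of the path is one complex in which the two partners lie side by side.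

Atom by atom, the IAO charge, at B3LYP-D3(BJ)/def2-SVP, in e at the reactant end of the path, then at the transition state, then at the product end: N4 -0.28, -0.22, -0.12; N1 0.34, 0.18, -0.03; N5 -0.15, -0.15, -0.18; C8 -0.33, -0.26, -0.18; C6 0.04, 0.04, 0.12.

N1 is the central nitrogen of the azide group, drawn with the formal positive charge between N4 and N5, and on the way to the transition state N1 has become more negative by 0.16 e: the largest such shift among the labelled atoms. Most of the shift in charge on the labelled atoms comes after the transition state.

Bond by bond, the Wiberg order (IAO basis, at B3LYP-D3(BJ)/def2-SVP) at the reactant end of the path, the transition state, the product end: N4-C8 0.00, 0.32, 0.98; N5-C6 0.00, 0.32, 0.95; N4-N1 1.51, 1.38, 1.11; C8-C6 1.91, 1.54, 0.97; N1-N5 2.34, 2.13, 1.85.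

N5 is the terminal nitrogen of the azide group and C6 the alkene carbon with the two methyl groups; N5-C6 makes up 54% of the stretching of the two forming bonds in the transition state's imaginary mode (400i cm-1): the largest share. The azide group and the carbon-carbon double bond both change shape as the two molecules approach: to reach its shape at the transition state partner A needs 22.0 kcal/mol of electronic energy and partner B 7.5 kcal/mol at B3LYP-D3(BJ)/def2-SVP in the gas phase: the larger part of the distortion is partner A's. Against that cost the calculation sets an electronic interaction energy of -16.3 kcal/mol between the two distorted partners at the transition state at B3LYP-D3(BJ)/def2-SVP in the gas phase. N1 is joined to both of the other azide nitrogens. Reactant end of the path, transition state, product end: in that order, the sum of the Wiberg orders of the changing bonds that end at one atom: N1 (N4-N1 and N1-N5): 3.85, 3.51, 2.96, the transition state's neither the lowest nor the highest of the three by as much as 0.10.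

For the ring closure of the azide group onto the alkene the computed path has a barrier of 19.4 kcal/mol in electronic energy above the separated molecules at ωB97M-V/def2-TZVP//B3LYP-D3(BJ)/def2-SVP in the gas phase.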